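Bonds to make and break, read off `CC[C@:5](CC(=O)C(F)(F)F)([CH2:8]C)[S@:2](C)=[O:9]>>CC/[C:5](CC(=O)C(F)(F)F)=[CH:8]\C.C[S:2][OH:9]`: H8-O9 forms, H8-C8 breaks, C5-S2 breaks.

As drawn, from left to right, this step is a sulfoxide syn elimination.

One molecule stands on the left, `CCC(CC)(CC(=O)C(F)(F)F)[S@](C)=O`. S2 carries a methyl group, is double-bonded to O9 and is singly bonded to C5. C5 has no hydrogen. Besides S2, it bears an ethyl group, another ethyl group whose methylene carbon is C8, and a methylene group that leads to a ketone carbonyl capped by a trifluoromethyl group. C8 carries H8, one further hydrogen and a methyl group. S2 is drawn as a stereocentre; C5, with its two ethyl groups, is not one.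

Two molecules stand on the right. One is `C/[CH:8]=[C:5](\CC)CC(=O)C(F)(F)F`, an alkene. C8-C5 rises to a double bond. On C5 sit the ethyl group and the methylene group that leads to the ketone. On C8 sit a methyl group and one hydrogen. The drawing puts the methyl group on C8 and the ethyl group on C5 on the same side of the double bond. The other molecule is `C[S:2][OH:9]`: a methyl group on S2, S2 singly bonded to O9, and O9 bearing the former H8.

Only the level of the energy changes: the geometries are those of B3LYP-D3(BJ)/def2-SVP; each reaction energy is taken between the separate, relaxed molecules of the two sides; the comparison is of electronic energies in the gas phase.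

From B3LYP/def2-SVP to B3LYP-D3(BJ)/def2-SVP this step's reaction energy goes from 0.9 kcal/mol to 12.3 kcal/mol: the reaction energy shifts by +11.4 kcal/mol.

In this class, with 87 steps counted, the same change of level shifts the reaction energy by +7.5 kcal/mol in the median, by +6.2 kcal/mol to +11.4 kcal/mol in eight of ten; this step is among those counted and lies at the upper end of that span.

For a further step of this class, the class's rule gives its reaction energy at B3LYP-D3(BJ)/def2-SVP as the one at B3LYP/def2-SVP plus 7.5 kcal/mol, usually to within 3.9 kcal/mol (how far the span above reaches from its median); the margin tells how well the one level can stand in for the other in this class, not how accurate either is.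

On this step: 0.9 kcal/mol plus 7.5 kcal/mol gives 8.4 kcal/mol; the calculation at B3LYP-D3(BJ)/def2-SVP has 12.3 kcal/mol, a gap of 3.9 kcal/mol, inside the margin.

How often such an estimate holds was counted on some computed cases of the class; for further cases it may hold less often.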